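`c1ccc(O[C:10]([CH:2]=[C:5]=[O:3])=[O:6])cc1.FC(F)(F)[CH:7]=[O:9]`

I start with what is drawn. The carbonyl carbon C10 carries a phenoxy group and its oxygen O6. C10 is also bonded to C2, which bears one hydrogen. C2 leads on to the ketene carbon C5, double-bonded to O3. In the other molecule, C7 is an aldehyde carbon with a trifluoromethyl group, and O9 is its carbonyl oxygen.

I write the step out: `c1ccc(O[C:10]([CH:2]=[C:5]=[O:3])=[O:6])cc1.FC(F)(F)[CH:7]=[O:9]>>FC(F)(F)[C@@H:7]1[O:6][C:10](Oc2ccccc2)=[CH:2][C:5](=[O:3])[O:9]1`.

As drawn, from left to right, this step is a [4+2] cycloaddition of an alpha-oxoketene with a carbonyl compound to a 1,3-dioxin-4-one.

Two bonds must form: O6-C7 and C5-O9. C10-C2 rises to a double bond. O6-C10 drops to a single bond. C2-C5 and C7-O9 each drop to a single bond too. The product has a ring of six atoms.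

Now I set down a forecaster's reasoning from these structures. The forecaster pictured the lone pair on O6 attacking C7, and it pictured O9 going to C5. The forecaster reasoned that these two events would use orthogonal orbitals and would need little distortion. It reasoned that this would make the addition easy. The forecaster thought the trifluoromethyl group on C7 would sharpen the electrophilicity of that carbon and ease the addition further.

For the energy of the step, I take its reasoning next. The forecaster reasoned that two new single bonds and a new double bond at C2-C10 would pay for the lost pi bonds of the cumulated ketene. It thought the aldehyde carbonyl would be easily saturated and would add to the driving force. It thought the loss of the conjugated ketene would offset part of that. The step should run clearly downhill.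

I fix the terms: the level is ωB97M-V/def2-TZVP//B3LYP-D3(BJ)/def2-SVP in the gas phase and the energies are given in electronic energy, unless something else is named; a barrier is counted from the separated molecules.

How high is the saddle point? The calculation finds a barrier of 4.5 kcal/mol in electronic energy above the separated molecules at ωB97M-V/def2-TZVP//B3LYP-D3(BJ)/def2-SVP in the gas phase.

The blind forecast of 8.0 kcal/mol for the barrier in electronic energy above the separated molecules at ωB97M-V/def2-TZVP//B3LYP-D3(BJ)/def2-SVP in the gas phase lies 3.5 kcal/mol over the calculated value.

I move one kind along and get a barrier of 6.3 kcal/mol in electronic energy with zero-point energy above the separated molecules at ωB97M-V/def2-TZVP//B3LYP-D3(BJ)/def2-SVP in the gas phase. Enthalpy comes next, with a barrier of 5.6 kcal/mol in enthalpy above the separated molecules at ωB97M-V/def2-TZVP//B3LYP-D3(BJ)/def2-SVP in the gas phase. Free energy enters with a barrier of 20.3 kcal/mol in free energy (harmonic, 1 atm) above the separated molecules at ωB97M-V/def2-TZVP//B3LYP-D3(BJ)/def2-SVP in the gas phase. The Grimme treatment brings a barrier of 20.9 kcal/mol in free energy (low modes after Grimme, 1 atm) above the separated molecules at ωB97M-V/def2-TZVP//B3LYP-D3(BJ)/def2-SVP in the gas phase.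

For dissolved molecules the standard state of a free energy is a fixed molar concentration, and for a gas it is a fixed pressure.

Switching the state, I land on a barrier of 18.4 kcal/mol in free energy (harmonic, 1 M) above the separated molecules at ωB97M-V/def2-TZVP//B3LYP-D3(BJ)/def2-SVP in the gas phase. Keeping the Grimme treatment as well, I settle on a barrier of 19.0 kcal/mol in free energy (low modes after Grimme, 1 M) above the separated molecules at ωB97M-V/def2-TZVP//B3LYP-D3(BJ)/def2-SVP in the gas phase.

Now the zero of the count. The complex of the two partners is a starting point of its own. I restart the count there and find a barrier of 11.1 kcal/mol in electronic energy above the complex of the two partners at ωB97M-V/def2-TZVP//B3LYP-D3(BJ)/def2-SVP in the gas phase.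

I also want the gap between the two zeros at the geometry level.

Counted from the complex of the two partners the barrier in electronic energy at B3LYP-D3(BJ)/def2-SVP in the gas phase is 8.9 kcal/mol higher than counted from the separated molecules. One caution: in a basis of this size each partner borrows the other's basis functions once the two are close, which lowers the complex and the transition state by a few kcal/mol against the separated molecules (basis-set superposition).

Where does the step lead? The path has a reaction energy of -15.2 kcal/mol in electronic energy between the minima at the two ends of the path at ωB97M-V/def2-TZVP//B3LYP-D3(BJ)/def2-SVP in the gas phase. The geometry level gives a reaction energy of -14.5 kcal/mol in electronic energy between the minima at the two ends of the path at B3LYP-D3(BJ)/def2-SVP in the gas phase. The two sides show a reaction energy of -21.7 kcal/mol in electronic energy between the separate, relaxed molecules of the two sides at ωB97M-V/def2-TZVP//B3LYP-D3(BJ)/def2-SVP in the gas phase.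

The blind forecast of -26.0 kcal/mol for the reaction energy in electronic energy between the separate, relaxed molecules of the two sides at ωB97M-V/def2-TZVP//B3LYP-D3(BJ)/def2-SVP in the gas phase lies 4.3 kcal/mol under the calculated value.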